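`CC(=O)/[CH:9]=[N+:7](\C)[CH2-:8].CO[CH:4]=[CH2:5]>>CO[C@@H:4]1[C@H:9](C(C)=O)[N:7](C)[CH2:8][CH2:5]1`

`CC(=O)/[CH:9]=[N+:7](\C)[CH2-:8].C[Se][CH:4]=[CH2:5]>>C[Se][C@H:4]1[C@@H:9](C(C)=O)[N:7](C)[CH2:8][CH2:5]1`

The pair shown is made of two reactions of a single class: from left to right as drawn, a 1,3-dipolar cycloaddition of an azomethine ylide to an alkene each time.

Both the methoxy member and the methylseleno member have the same ylide on the left-hand side: C9 carries an acetyl group and a hydrogen and is double-bonded to N7, N7 carries a methyl group and a formal positive charge, and C8 is a methylene end with a formal negative charge. The second molecule on the left-hand side of each member is an alkene with a double bond between C4 and C5: C5 is a terminal methylene carbon, and C4 carries the substituent. The right-hand side of each member is one molecule, a saturated five-membered ring of C4, C9, N7, C8 and C5 with no formal charges. Two bonds are new there: C9-C4 forms, and C8-C5 forms. C4-C5 drops to a single bond, and the double bond at N7 is drawn single on the right-hand side; no pair of atoms bonded on the left-hand side is unbonded on the right-hand side. The one group that is changed is on C4: the methoxy member has a methoxy group there, bonded through oxygen, and the methylseleno member a methylseleno group, bonded through selenium. On both sides it sits directly on an atom whose bonds change, and on the right-hand side C4 lies in the ring next to C9, the carbon with the acetyl group.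

What is compared throughout is the electronic reaction energy in the gas phase; structures are not part of the comparison: reactants and products are those optimised at B3LYP-D3(BJ)/def2-SVP for both levels; lower means more negative or less positive, and a lower member is named only where the two differ by more than 1.0 kcal/mol; one definition serves both members: right-hand side less left-hand side, taken between the separate, relaxed molecules of the two sides.

At M06-2X/def2-TZVP, -52.0 kcal/mol is computed as the reaction energy of the methoxy member, -55.0 kcal/mol as that of the methylseleno member, so that the methylseleno member lies 3.0 kcal/mol lower.

The methoxy member has a reaction energy of -57.4 kcal/mol at ωB97M-V/def2-TZVP, the methylseleno member one of -60.3 kcal/mol; the methylseleno member's reaction energy is the lower of the two, by 2.9 kcal/mol.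

Subtracting the methoxy member's reaction energy from the methylseleno member's gives the energy of a formal exchange: the methylseleno member's reaction forwards, the methoxy member's backwards.

As the level changes, the methoxy member's reaction energy shifts by -5.4 kcal/mol, the methylseleno member's by -5.3 kcal/mol; the difference reads -3.0 kcal/mol at M06-2X/def2-TZVP and -2.9 kcal/mol at ωB97M-V/def2-TZVP and so changes by 0.1 kcal/mol.

From 354 reactions of this class 381 pairs were formed and counted: one reaction energy shifts by 4.5 kcal/mol and a pair's difference by 0.3 kcal/mol (median sizes); in eight pairs out of ten the difference changes by 0.7 kcal/mol at most; a lower member can be named at M06-2X/def2-TZVP in 293 pairs: at ωB97M-V/def2-TZVP the same member is lower in 272, the other in none, and the call is too close in 21; that count includes this pair.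

Given a further pair from this class, carry the difference at M06-2X/def2-TZVP over unchanged; eight times out of ten the difference at ωB97M-V/def2-TZVP lies within 0.7 kcal/mol of that; the ranking is kept in 272 of 293 ranked pairs; for a single reaction energy the median shift is 4.5 kcal/mol, two times the difference's 0.3 kcal/mol or more; the accuracy of either level is not what these counts test.

This pair's own difference changes by 0.1 kcal/mol between the two settings, within the rule's 0.7 kcal/mol; and the methylseleno member keeps the lower reaction energy from M06-2X/def2-TZVP to ωB97M-V/def2-TZVP.

How often such an estimate holds was counted on some computed cases of the class; for further cases it may hold less often.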